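Notes to self on the acyl shift in `C[C:6]1=[CH:1][CH:8]2C(C[C:2]2=O)C1`, going to `C[C:6]12CC(C[C:2]1=O)[CH:8]=[CH:1]2`. The forecaster saw the two structures, the bonds that change, the level and the medium; it saw no energy, no length and no bond order from the calculation.

What the drawings say. The reactant has a four-membered ring that holds the carbonyl carbon C2, fused to a five-membered ring that holds the double bond. C2 is bonded to C8, C8 to C1, and C1 is doubly bonded to C6, which carries the methyl group. In the step C2-C8 breaks and C6-C2 forms. C6-C1 drops to a single bond, and C1-C8 rises to a double bond. So the carbonyl carbon moves from one end of the three-carbon unit C8, C1, C6 to the other end, and C6 ends up with four carbon neighbours in a bridged skeleton. The reacting atoms at the saddle point make a ring of four.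

The forecaster reasoned that a shift of this kind has no smooth allowed route. It therefore expected radical character at the transition state, with an acyl-like centre on C2 and an allyl-like unit over C8, C1 and C6. The methyl group was thought to stabilise the C6 end of that unit, and the oxygen was thought to stabilise the C2 fragment. From this the forecaster inferred that the old bond would be largely gone while the new one was still weakly developed. Both distances should then lie beyond a normal single bond, and the breaking one was expected to be the shorter of the two. On the energy, the forecaster argued that opening the small ring would release energy and so take something off the barrier, but that building up radical character would still be costly. To the forecaster, the energy release and the stretched geometry should place the transition state midway between the two ends.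

Now the calculation, geometry to begin with. For reference, the bond to be given up starts from a C2-C8 distance of 1.54 Å at the reactant end of the path. At the saddle point the optimised structure has a C2-C8 distance of 2.07 Å at the transition state. On that length: the forecast of 2.25 Å for C2-C8 was 0.18 Å too long. The bond to be made shows a C6-C2 distance of 2.27 Å, and it ends as a C6-C2 distance of 1.55 Å at the product end of the path. The blind forecast of 2.45 Å for C6-C2 at the transition state was 0.18 Å too long.

Next, how far each bond has come. A convention I need to keep in mind: bond orders are Wiberg bond orders in the IAO basis and charges are IAO charges, at B3LYP-D3(BJ)/def2-SVP. In these terms C2-C8 has made 62% of its change in bond order at the transition state, while C6-C2 has made 28% of its change in bond order. The two bonds of the three-carbon unit carry a bond order of 1.25 for C1-C8 and a bond order of 1.31 for C6-C1. Averaging is done for me: on average the two forming and breaking bonds stand at 45% of their change in bond order. As for where the saddle point sits along the path, the blind forecast that the transition state would be central holds: the transition state is central.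

Finally the energies. Convention for these: energies are given in electronic energy at M06-2X/def2-TZVP//B3LYP-D3(BJ)/def2-SVP in the gas phase, unless something else is named, and a barrier is counted from the minimum at the reactant end of the path. The two minima are linked by a -6.4 kcal/mol reaction energy in electronic energy between the minima at the two ends of the path at M06-2X/def2-TZVP//B3LYP-D3(BJ)/def2-SVP in the gas phase. The climb to the saddle point comes out as a barrier of 50.6 kcal/mol in electronic energy above the minimum at the reactant end of the path at M06-2X/def2-TZVP//B3LYP-D3(BJ)/def2-SVP in the gas phase. Concerning this height, the blind forecast of 37.0 kcal/mol for the barrier in electronic energy above the minimum at the reactant end of the path at M06-2X/def2-TZVP//B3LYP-D3(BJ)/def2-SVP in the gas phase was 13.6 kcal/mol too low.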